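`C[C:4]1=[CH:8][S:9][C@H:3]1C(=O)C(F)(F)F`

C3 carries one hydrogen and a carbonyl group that bears a trifluoromethyl group. Its neighbour C4 carries a methyl group. C8, joined to C4 by the drawn double bond, carries one hydrogen and the sulfur S9, and S9 closes the ring back to C3. The ring of the reactant has four atoms. The step as drawn reads `C[C:4]1=[CH:8][S:9][C@H:3]1C(=O)C(F)(F)F>>C/[C:4]([CH:8]=[S:9])=[CH:3]\C(=O)C(F)(F)F`. The step drawn here, read from left to right, is a four-electron ring opening of a 2H-thiete. S9-C3 breaks, S9-C8 rises to a double bond, C4-C3 rises to a double bond, and C8-C4 drops to a single bond.

The saddle point and the minima on both sides were optimised at B3LYP-D3(BJ)/def2-SVP, and every other level named below is a single point on those geometries. The saddle point is s-cis: the oxygen of the carbonyl group on C3 stands on the same side of its bond to C3 as the forming double bond C4-C3. How high does this one saddle point stand at each level? And how far does each number lie from the number at the geometry's own level?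

Unless something else is named, barriers are counted from the reactant at its lowest located minimum and given in electronic energy, in the gas phase, at B3LYP-D3(BJ)/def2-SVP. The calculation assigns the ring opening a barrier of 24.2 kcal/mol at B3LYP-D3(BJ)/def2-SVP in the gas phase, in electronic energy, above the reactant at its lowest located minimum. The first single point brings a barrier of 23.2 kcal/mol at B3LYP/6-31G(d)//B3LYP-D3(BJ)/def2-SVP in the gas phase, in electronic energy, above the reactant at its lowest located minimum. Next comes a barrier of 30.1 kcal/mol at M06-2X/6-31G(d)//B3LYP-D3(BJ)/def2-SVP in the gas phase, in electronic energy, above the reactant at its lowest located minimum. The same functional with a second basis set yields a barrier of 30.4 kcal/mol at M06-2X/6-311+G(d,p)//B3LYP-D3(BJ)/def2-SVP in the gas phase, in electronic energy, above the reactant at its lowest located minimum. A further single point comes to a barrier of 29.2 kcal/mol at PBE0-D3(BJ)/def2-TZVP//B3LYP-D3(BJ)/def2-SVP in the gas phase, in electronic energy, above the reactant at its lowest located minimum. The series closes with a barrier of 31.6 kcal/mol at ωB97M-V/def2-TZVP//B3LYP-D3(BJ)/def2-SVP in the gas phase, in electronic energy, above the reactant at its lowest located minimum.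

Now the reaction energies, taken on the same structures and in the same order. The open-chain thioaldehyde side stands against the ring with a reaction energy of -10.0 kcal/mol at B3LYP-D3(BJ)/def2-SVP in the gas phase, in electronic energy, between the reactant and the product, each at its lowest located minimum. The first single point brings a reaction energy of -10.8 kcal/mol at B3LYP/6-31G(d)//B3LYP-D3(BJ)/def2-SVP in the gas phase, in electronic energy, between the reactant and the product, each at its lowest located minimum. Next stands a reaction energy of -5.8 kcal/mol at M06-2X/6-31G(d)//B3LYP-D3(BJ)/def2-SVP in the gas phase, in electronic energy, between the reactant and the product, each at its lowest located minimum, and the second basis set on that functional yields a reaction energy of -5.3 kcal/mol at M06-2X/6-311+G(d,p)//B3LYP-D3(BJ)/def2-SVP in the gas phase, in electronic energy, between the reactant and the product, each at its lowest located minimum. The remaining two single points give a reaction energy of -3.3 kcal/mol at PBE0-D3(BJ)/def2-TZVP//B3LYP-D3(BJ)/def2-SVP in the gas phase, in electronic energy, between the reactant and the product, each at its lowest located minimum and a reaction energy of -2.9 kcal/mol at ωB97M-V/def2-TZVP//B3LYP-D3(BJ)/def2-SVP in the gas phase, in electronic energy, between the reactant and the product, each at its lowest located minimum.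

What separates each barrier from the one at the geometry's own level? Taking the levels in the same order, in electronic energy in the gas phase, the change from B3LYP-D3(BJ)/def2-SVP to B3LYP/6-31G(d)//B3LYP-D3(BJ)/def2-SVP moves the barrier, counted from the reactant at its lowest located minimum, by 1.0 kcal/mol: the two values count as about the same. For the next single point, in electronic energy in the gas phase, the change from B3LYP-D3(BJ)/def2-SVP to M06-2X/6-31G(d)//B3LYP-D3(BJ)/def2-SVP raises the barrier, counted from the reactant at its lowest located minimum, by 5.9 kcal/mol. With the second basis set, in electronic energy in the gas phase, the change from B3LYP-D3(BJ)/def2-SVP to M06-2X/6-311+G(d,p)//B3LYP-D3(BJ)/def2-SVP raises the barrier, counted from the reactant at its lowest located minimum, by 6.2 kcal/mol. One single point further on, in electronic energy in the gas phase, the change from B3LYP-D3(BJ)/def2-SVP to PBE0-D3(BJ)/def2-TZVP//B3LYP-D3(BJ)/def2-SVP raises the barrier, counted from the reactant at its lowest located minimum, by 5.0 kcal/mol. Finally, in electronic energy in the gas phase, the change from B3LYP-D3(BJ)/def2-SVP to ωB97M-V/def2-TZVP//B3LYP-D3(BJ)/def2-SVP raises the barrier, counted from the reactant at its lowest located minimum, by 7.4 kcal/mol.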